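An aryl ring sits on one carbon of the alkyne and two methyl groups sit on the boron: `Fc1ccc([C:3]#[CH:4])cc1.C[BH:6]C>>C[B:6](C)[C:3](c1ccc(F)cc1)=[CH2:4]`. The step drawn here, read from left to right, is a hydroboration of an alkyne by a free monomeric borane, boron and hydrogen adding to one side over four centres.

The alkyne `[CH:4]#[C:3]c1ccc(F)cc1` is a terminal one. C3 is the inner alkyne carbon, the one bearing the ring, and C4 is the end carbon, which carries one hydrogen of its own. The ring is a benzene ring with a fluorine para to C3. The borane `C[BH:6]C` is dimethylborane, and H6 is the one hydrogen on its boron atom, B6. On the right of the arrow stands a single molecule, `C=C(B(C)C)c1ccc(F)cc1`, an alkenyl borane that holds every atom of both partners.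

Two bonds are new on the product side. C3-B6 forms between the boron and the carbon bearing the ring, and C4-H6 forms between the end carbon and the hydrogen that came from boron. One bond is gone, B6-H6. The link C3-C4 is drawn as a triple bond on the reactant side and as a double bond on the product side. In the product, C4 is a methylene end with two hydrogens, the former H6 and the one it had from the start. C3 now carries the boron and has no hydrogen on it.

Throughout this class two molecules become one; a single level serves throughout, B3LYP-D3(BJ)/def2-SVP in the gas phase, for geometries and harmonic frequencies too; both reaction energies are taken between the separate, relaxed molecules of the two sides, the reactant side's energy being taken off the product side's. This step's reaction energy: -50.6 kcal/mol in electronic energy, -46.3 kcal/mol with zero-point energy; the correction is +4.3 kcal/mol. Every vibration keeps some energy even at absolute zero, its zero-point energy; where two molecules join, part of their translation and rotation turns into new vibrations, which add to the product side's zero-point energy. Class aside, over 22,029 computed steps in which two molecules become one, none larger than 28 non-hydrogen atoms, the median of the corrections is +4.5 kcal/mol and four in five fall between +3.4 kcal/mol and +5.6 kcal/mol; where no class is known, add 4.5 kcal/mol to the electronic reaction energy and keep a margin of 1.1 kcal/mol. That margin comes from the classes counted, most of them cycloadditions, and holds less often outside them. Narrowed to this class (104 counted steps) the median correction is +4.4 kcal/mol and four in five fall between +3.8 kcal/mol and +4.6 kcal/mol; this step lies inside that range. The class's rule gives a further step's reaction energy with zero-point energy as its electronic reaction energy plus 4.4 kcal/mol, give or take 0.6 kcal/mol (how far that range reaches from its median); both margins are on the correction between the two kinds of energy, neither on the level's own error. This step by the coarser rule: -46.1 kcal/mol, against -46.3 kcal/mol from the calculation, a gap of 0.2 kcal/mol, inside that rule's margin of 1.1 kcal/mol. By the class's rule the estimate is -50.6 kcal/mol plus 4.4 kcal/mol, or -46.2 kcal/mol: a gap of 0.1 kcal/mol to the computed -46.3 kcal/mol, inside that rule's margin of 0.6 kcal/mol; here the class's rule comes nearer.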